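`COC/[N:6]=[CH:9]/[C:5]1=[C:4]([CH3:7])CCCC1>>COC[NH:6]/[CH:9]=[C:5]1/CCCC[C:4]1=[CH2:7]`

`c1cc(/[N:6]=[CH:9]/[C:5]2=[C:4]([CH3:7])CCCC2)co1>>c1cc([NH:6]/[CH:9]=[C:5]2/CCCC[C:4]2=[CH2:7])co1`

The two reactions drawn here belong to one class: read from left to right, each is a [1,5] sigmatropic shift of hydrogen from a methyl group, cis to the imine carbon and facing the lone pair of nitrogen, to the nitrogen of a 1-azadiene, giving a dienamine.

What stays the same in both reactions is the carbon frame: a six-membered ring with one double bond in it, a methyl group on one alkene carbon and an imine carbon on the other. In the labels of the drawing, the ring double bond is C4-C5; C4 bears the methyl carbon C7, and C5 bears the imine carbon C9, which is doubly bonded to the nitrogen N6. The hydrogen H7 starts on C7. The bond H7-N6 forms and the bond H7-C7 breaks. Along the chain between these two atoms, C7-C4 rises to a double bond, C4-C5 drops to a single bond, C5-C9 rises to a double bond and C9-N6 drops to a single bond. The one group that is changed stands on N6, an atom that gains a bond: the methoxymethyl member carries a methoxymethyl group there, attached through its methylene carbon, and the 3-furyl member carries a furan ring, attached through a ring carbon. Each product keeps the six-membered ring, which now bears two exocyclic double bonds, one to the methylene end C7 on C4 and one to C9 on C5. In each product N6 is an amine nitrogen bonded to the former H7, C9 and the changed group.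

The zero of both barriers is the reactant at its lowest located minimum; both levels use one set of geometries, optimised at B3LYP-D3(BJ)/def2-SVP; every barrier below is an electronic energy in the gas phase; a gap is called only where it is larger than 1.0 kcal/mol.

At B3LYP/def2-SVP the calculation gives 29.7 kcal/mol for the methoxymethyl member and 28.2 kcal/mol for the 3-furyl member: the 3-furyl member has the lower barrier, by 1.5 kcal/mol.

The barriers at B3LYP-D3(BJ)/def2-SVP are 28.0 kcal/mol for the methoxymethyl member and 27.7 kcal/mol for the 3-furyl member; at 0.3 kcal/mol apart the two are too close to call.

With the change of level the methoxymethyl member's barrier moves by -1.7 kcal/mol and the 3-furyl member's by -0.5 kcal/mol; taken as the 3-furyl member's barrier less the methoxymethyl member's, the gap is -1.5 kcal/mol at B3LYP/def2-SVP and -0.3 kcal/mol at B3LYP-D3(BJ)/def2-SVP, a move of 1.2 kcal/mol.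

Taking the counted pairs of the class together, 97 pairs of 87 reactions, barriers move by 0.8 kcal/mol in the median, gaps by 0.3 kcal/mol, each taken without its sign; in eight of ten pairs the gap moves by 0.6 kcal/mol at most; counted over the 64 pairs whose gap is called at B3LYP/def2-SVP: the same order at B3LYP-D3(BJ)/def2-SVP in 61, the other order in none, too close to call in 3; the count takes in this pair too.

If a further pair of this class is in question, carry the gap over from B3LYP/def2-SVP to B3LYP-D3(BJ)/def2-SVP unchanged and allow 0.6 kcal/mol, which covers eight cases of ten; against a gap's 0.3 kcal/mol, a barrier's own median move is 0.8 kcal/mol: twice as much or more; what is counted is what the change of level does to a pair's gap, not the error of either level.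

Worked on this pair: a move of 1.2 kcal/mol, beyond the allowance of 0.6 kcal/mol; the order of the two is called at B3LYP/def2-SVP and too close to call at B3LYP-D3(BJ)/def2-SVP.

How often such an estimate holds was counted on some computed cases of the class; for further cases it may hold less often.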